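`[CH2:8]=[N+:9]=[N-:4].CO/[CH:7]=[CH:2]/C>>CO[C@@H:7]1[CH2:8][N:9]=[N:4][C@H:2]1C`

`[CH2:8]=[N+:9]=[N-:4].C/[CH:7]=[CH:2]/C>>C[C@H:7]1[CH2:8][N:9]=[N:4][C@@H:2]1C`

The two reactions drawn here belong to one class: read from left to right, each is a 1,3-dipolar cycloaddition of a diazo compound to an alkene.

The single change between the two structures sits on C7: the methoxy member has a methoxy group there, bound through its oxygen, and the methyl member has a methyl group. Everything else is the same in both. The diazo compound is diazomethane, a chain of C8, N9 and N4 with carbon at one end and nitrogen at the other. The alkene has its double bond between C7 and C2, and C2 carries a methyl group in each member. Two new bonds form: C8-C7 and N4-C2. C7-C2 drops to a single bond, and C8-N9 drops to a single bond. The varied group stands directly on a reacting atom, one that gains a bond to C8. Each product is a five-membered ring of C7, C8, N9, N4 and C2, with a double bond between N9 and N4.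

Both levels use one set of geometries, optimised at B3LYP-D3(BJ)/def2-SVP; electronic energy and the gas phase apply to every barrier here; the two barriers have the same kind of zero: the separated molecules; which barrier is the lower is said only for gaps over 1.0 kcal/mol.

At M06-2X/def2-TZVP, the methoxy member has a barrier of 23.2 kcal/mol and the methyl member one of 20.2 kcal/mol; between the two lies a gap of 3.0 kcal/mol, the methyl member being the lower.

The methoxy member's barrier stands at 21.9 kcal/mol and the methyl member's at 19.0 kcal/mol at ωB97M-V/def2-TZVP: the methyl member has the lower barrier, by 2.9 kcal/mol.

The change from M06-2X/def2-TZVP to ωB97M-V/def2-TZVP moves the methoxy member's barrier by -1.3 kcal/mol and the methyl member's by -1.2 kcal/mol; the gap between the two, counted as the methyl member's barrier less the methoxy member's, changes from -3.0 kcal/mol to -2.9 kcal/mol, by 0.1 kcal/mol.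

Taking the counted pairs of the class together, 133 pairs of 152 reactions, the sizes of the moves have these medians: 1.2 kcal/mol for a barrier, 0.3 kcal/mol for a gap; for eight of ten gaps the move is 0.6 kcal/mol or less; among the 110 pairs with a called gap at M06-2X/def2-TZVP the order is the same at ωB97M-V/def2-TZVP for 109, the other way round for none and too close to call for 1; the count takes in this pair too.

When a further pair of the class is taken up, carry the gap over from M06-2X/def2-TZVP to ωB97M-V/def2-TZVP unchanged and allow 0.6 kcal/mol, which covers eight cases of ten; a barrier by itself moves by 1.2 kcal/mol in the median, at least twice as far as a gap (0.3 kcal/mol); what is counted is what the change of level does to a pair's gap, not the error of either level.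

This pair's own move of the gap, 0.1 kcal/mol, lies within the 0.6 kcal/mol that covers eight cases of ten; the pair's order holds: the methyl member has the lower barrier at M06-2X/def2-TZVP and at ωB97M-V/def2-TZVP.

How often such an estimate holds was counted on some computed cases of the class; for further cases it may hold less often.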